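The forecaster's first thought on seeing `c1(N(C)C)ccc(cc1)-c1cc(ccn1)-c1c(-[c:4]2[cH:2][c:7](O)cc(C)c2)n(CC#N)nc1.[CH3:9]>>N(C)(c1ccc(-c2nccc(-c3c([C:4]4[C@@H:2]([C:7](=CC(=C4)C)O)[CH3:9])n(nc3)CC#N)c2)cc1)C` was that C2 should turn tetrahedral as C2-C9 forms and that the ring should trade its aromatic character for a strong new carbon-carbon bond.

In kind, the step is an addition of a small carbon radical to a ring carbon of a six-membered aromatic ring.

Let us go through that reasoning slowly. The forecaster reasoned that the step should release energy and meet an early barrier. The forecaster assumed benzene as the yardstick for this kind of addition. The unpaired electron in the product should spread over C4, C7 and the ring carbon para to C2. The forecaster reasoned that these three carbons carried the pyrazolyl group, the hydroxyl group and the ring methyl group. Each group should stabilise the developing radical: the hydroxyl group through its lone pair, the heteroaryl group through conjugation and the methyl group weakly. That should lower the barrier slightly, and the forecaster argued that an early transition state would capture only part of the gain.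

Against this, the forecaster pictured C2 between two substituents, next to a twisted pyrazole. The small methyl radical should pay little for that neighbour. Weak dispersion attraction to the large substrate might also lower the transition state. The forecaster concluded that these effects should largely offset one another, leaving the barrier slightly below that of benzene. The forecaster expected a long forming bond at the saddle point, with only slight pyramidalisation at C2.

Now we turn to the calculation. The origin of the geometries and energies is OrbMol v2, a neural network potential. Numbers mean gas-phase electronic energy, counted from the isolated molecules.

How large is the barrier? The calculation shows a 6.3 kcal/mol barrier. The blind guess of 7.5 kcal/mol for the barrier ended up 1.2 kcal/mol too high. The step as a whole carries a -22.5 kcal/mol reaction energy, between the separated, relaxed molecules of both sides. One starting conformer underlies the barrier.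

Let us look at the ring around C2. In the drawn product C2-C4 and C7-C2 drop to single bonds. On one side of C2 we see C2-C4 measuring 1.39 Å in the path's first minimum, C2-C4 measuring 1.41 Å in the transition state and C2-C4 measuring 1.51 Å in the path's last minimum. On the other side we see C7-C2 measuring 1.39 Å at the path's reactant end, C7-C2 measuring 1.41 Å in the transition structure and C7-C2 measuring 1.49 Å in the path's last minimum.

What of the new bond itself? The product has C2-C9 of length 1.54 Å at the end of the path. The transition state has a C2-C9 length of 2.22 Å at the saddle point. The guess of 2.29 Å for C2-C9 lay 0.07 Å too long. The potential approximates ωB97M-V/def2-TZVPD. A shift fitted to DFT on related steps raised the energy of the separated reactants by four tenths of a kcal/mol.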